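Notes for later: one cycloaddition, two ways to close the ring. Start with the drawing. The first partner, `[CH:9]#[N+:8][S-:7]`, is a three-atom chain: C9 carries one hydrogen, N8 in the middle has the formal positive charge, and S7 at the other end has the formal negative charge. The second partner, `[CH2:5]=[C:6](C)c1cccnc1`, has a double bond between a bare methylene end, C5, and C6, which bears a methyl group and a pyridyl ring. C6 has no hydrogen on it. The two ends of the double bond look nothing alike, and neither do the two ends of the chain.

Those ends can meet in two ways. On the substituted carbon at sulfur path, C9-C5 forms and S7-C6 forms, giving `C[C@@:6]1(c2cccnc2)[CH2:5][CH:9]=[N:8][S:7]1`. On the substituted carbon at carbon path, C9-C6 forms and S7-C5 forms, giving `C[C@]1(c2cccnc2)C=NSC1`. With labels, the first is `[CH:9]#[N+:8][S-:7].C[C:6](c1cccnc1)=[CH2:5]>>C[C@:6]1(c2cccnc2)[S:7][N:8]=[CH:9][CH2:5]1` and the second is `[CH:9]#[N+:8][S-:7].C[C:6](c1cccnc1)=[CH2:5]>>C[C@:6]1(c2cccnc2)[CH:9]=[N:8][S:7][CH2:5]1`. Either way two bonds form and the product holds a five-membered ring. In both products, the old double bond of the second partner is a single bond, and the carbon-nitrogen bond of the chain is drawn double.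

What pairing would one pick from the structures alone? The forecaster reasoned that the occupied frontier orbital of the second partner would have its larger lobe on C5. It thought that C9 would be the most accepting site of the chain. The forecaster judged that the natural pairing would be C9 with C5 and S7 with C6. It reasoned that positive character at C6 would be stabilized by the methyl group and the ring, and that the large sulfur could bond to that centre from a long distance. The rival pairing should suffer from orbital mismatch and from repulsion between the hydrogen on C9 and the groups on C6. The forecaster expected that the substituted carbon at sulfur path would have the lower barrier.

Unless something else is named, an energy here is an electronic energy at ωB97M-V/def2-TZVP on geometries from B3LYP-D3(BJ)/def2-SVP in the gas phase, and a barrier is counted from the separated molecules. The blind forecast that the substituted carbon at sulfur path would have the lower barrier does not hold: the barrier in electronic energy above the separated molecules at ωB97M-V/def2-TZVP//B3LYP-D3(BJ)/def2-SVP in the gas phase on the substituted carbon at carbon path, 8.8 kcal/mol, and that on the substituted carbon at sulfur path, 9.2 kcal/mol, are about the same.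

Now the saddle points themselves. By bond order is meant the Wiberg bond order in the IAO basis, by charge the IAO charge, at B3LYP-D3(BJ)/def2-SVP. The transition state is early in both paths. The optimised structure with C9 facing the methylene end has lengths of 2.18 Å for C9-C5 and 3.08 Å for S7-C6 at the transition state of the substituted carbon at sulfur path. The rival saddle point, with C9 facing the substituted carbon, has lengths of 2.24 Å for C9-C6 and 2.71 Å for S7-C5 at the transition state of the substituted carbon at carbon path. For that second structure, S7-C5 and C9-C6 are about equally far along at the transition state of the substituted carbon at carbon path.

Back to the two barriers, set against each other: the barrier in electronic energy above the separated molecules at ωB97M-V/def2-TZVP//B3LYP-D3(BJ)/def2-SVP in the gas phase of the substituted carbon at sulfur path and that of the substituted carbon at carbon path lie 0.4 kcal/mol apart, which counts as about the same. The substituted carbon at carbon path and the substituted carbon at sulfur path lie too close to name a winner.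

Charges next, starting at the methylene carbon on each path. The substituted carbon at sulfur path has C5 with a charge of -0.31 e at the transition state of the substituted carbon at sulfur path, and the substituted carbon at carbon path has C5 with a charge of -0.28 e at the transition state of the substituted carbon at carbon path. On the sulfur end of the chain, the charge on S7 at the transition state of the substituted carbon at sulfur path, -0.01 e, is more negative than that at the transition state of the substituted carbon at carbon path, 0.03 e.

Then the two products. The reaction energy in electronic energy between the separate, relaxed molecules of the two sides at ωB97M-V/def2-TZVP//B3LYP-D3(BJ)/def2-SVP in the gas phase on the substituted carbon at carbon path, -50.2 kcal/mol, and that on the substituted carbon at sulfur path, -50.7 kcal/mol, are about the same.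

Final entry for these notes, the barriers once again: the barrier in electronic energy above the separated molecules at B3LYP-D3(BJ)/def2-SVP in the gas phase on the substituted carbon at carbon path, 4.6 kcal/mol, is higher than that on the substituted carbon at sulfur path, 2.9 kcal/mol.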